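What has to happen to the bonds in `C1CC1[C:1](C1CC1)=[S+:8][O-:2].FC(F)(F)[C:6]#[C:5]C(F)(F)F>>FC(F)(F)[C:6]1=[C:5](C(F)(F)F)[O:2][S:8][C:1]1(C1CC1)C1CC1`?

Two bonds have to be made, C1-C6 and O2-C5, and none has to break outright: C1-S8 drops to a single bond, and the triple bond C6-C5 becomes a double bond. The step drawn here, read from left to right, is a 1,3-dipolar cycloaddition of a sulfine (a thiocarbonyl oxide) to an alkyne. The drawn structures show O2-S8 as a single bond on both sides of the arrow.

Take the left-hand molecule. Its chain of three atoms runs C1, S8, O2: C1 is joined to S8 by a double bond and S8 to O2 by a single bond, with the formal plus charge on S8 and the formal minus charge on O2. Sulfur stands in the middle, so C1 and O2 are the two ends of the chain, and these ends are the atoms that receive the new bonds. C1 carries two cyclopropyl groups, each a ring of three carbons, and no hydrogen. O2 carries nothing beyond S8.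

Now the right-hand molecule. C5 and C6 are joined by the triple bond, and each bears one trifluoromethyl group, so the molecule has no hydrogen at all. C1 meets C6, and O2 meets C5. Both alkyne carbons carry the same group, so either pairing leads to the same drawn product. At the saddle point the reacting atoms C1, S8, O2, C5 and C6 form a ring of five atoms.

The product has a new ring of five atoms and no formal charges. C1 now bears S8, C6 and its two cyclopropyl groups; S8 bears C1 and O2; O2 bears S8 and C5; C5 and C6 share the double bond and each keeps its trifluoromethyl group.

In this class two molecules meet at the saddle point; level, geometries and harmonic frequencies: B3LYP-D3(BJ)/def2-SVP, gas phase; both barriers count from the separated molecules. Vibrations keep half a quantum each even at absolute zero: the zero-point energy; its change on the way to the saddle point goes into the barrier. A correction of +0.5 kcal/mol leads from 3.2 kcal/mol in electronic energy to 3.7 kcal/mol with zero-point energy. 615 reactions counted for the class: a median correction of +1.0 kcal/mol, four in five between +0.7 kcal/mol and +1.3 kcal/mol. Among these reactions a correction of +1.0 kcal/mol brought the electronic barrier to the one with zero-point energy, within a margin of 0.3 kcal/mol, in at least four cases in five. Here: 4.2 kcal/mol by the sum, 3.7 kcal/mol by the calculation: 0.5 kcal/mol apart, outside the margin. A basis as small as def2-SVP describes oxidised sulfur poorly. This step's electronic barrier is better taken from ωB97M-V/def2-TZVP, which on the same geometries gives 13.0 kcal/mol.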